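Which bonds have to be made and which broken in `C/[N+:5]([CH2-:6])=[CH:2]/C#N.C[C:9](C)=[CH2:7]>>C[N:5]1[CH2:6][C:9](C)(C)[CH2:7][C@@H:2]1C#N`: C2-C7, C6-C9, C7-C9? As drawn, from left to right, this step is a 1,3-dipolar cycloaddition of an azomethine ylide to an alkene.

C2-C7 and C6-C9 are the two bonds that form, each joining a carbon of one molecule to a carbon of the other. C7-C9 drops to a single bond, and so does C2-N5. No bond breaks outright, and every atom of both molecules ends up in the one product.

What does the ylide carry at its reacting atoms? N5 bears the positive formal charge and a methyl group, and a double bond joins it to C2. C6 is a methylene end attached to N5, and it bears the negative formal charge. C2 bears one hydrogen and the cyano group. The two carbon ends of the ylide are therefore unlike: one has the cyano group, the other has only hydrogens.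

What does the alkene carry? Its two ends are unlike as well. C7 is a terminal methylene with two hydrogens. C9 bears two methyl groups and no hydrogen. The labels pair the ends: C7 bonds to C2, the end with the cyano group, and C9 bonds to C6, the methylene end of the ylide.

What is new in the product? The two new bonds close a five-membered ring of N5, C6, C9, C7 and C2. N5 is now a neutral ring nitrogen, C9 is a quaternary carbon, and C2 is a stereocentre, drawn with one defined configuration.

Electronic energies in the gas phase, barriers from the separated molecules; both levels on geometries from B3LYP-D3(BJ)/def2-SVP. From M06-2X/def2-TZVP to ωB97M-V/def2-TZVP this step's barrier goes from 6.3 kcal/mol to 6.1 kcal/mol: by -0.2 kcal/mol. The class's own record, 61 steps computed alike: a median move of -0.3 kcal/mol, eight of ten from -0.7 kcal/mol to 0.0 kcal/mol: this step lies inside that span. A small median move, -0.3 kcal/mol: on a next step of this class computed alike allow for 0.4 kcal/mol around the barrier at M06-2X/def2-TZVP with the median added: so near the sum came to the barrier at ωB97M-V/def2-TZVP in eight of ten or more of these steps. Tried on this step: 6.0 kcal/mol expected, 6.1 kcal/mol found at ωB97M-V/def2-TZVP: off by 0.1 kcal/mol, inside the allowance.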